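`[CH2:3]=[CH:7][CH:9]=[CH2:8].COc1ccccc1[CH:1]=[O:6]`

When the group on one end of the diene is varied in its ring-forming reaction with an aldehyde, how high is each barrier, and which other computed quantity changes from member to member along with it?

The one position that varies is C3, a terminal carbon of the diene, and the groups tried there are hydrogen, chloro, fluoro and bromo. The hydrogen member, drawn with its labels, is `[CH2:3]=[CH:7][CH:9]=[CH2:8].COc1ccccc1[CH:1]=[O:6]>>COc1ccccc1[C@@H:1]1[CH2:3][CH:7]=[CH:9][CH2:8][O:6]1`. Its diene is `C=CC=C` and its aldehyde is `COc1ccccc1C=O`, and this aldehyde is the partner in all four members. The chloro member starts from `C=C/C=C/Cl`, the fluoro member from `C=C/C=C/F` and the bromo member from `C=C/C=C/Br`.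

The drawn bond changes are shared by all four. Two bonds form: C3-C1 joins one diene end to the aldehyde carbon, and C8-O6 joins the other diene end to the aldehyde oxygen. C1-O6 drops to a single bond. C3-C7 and C9-C8 each drop to a single bond, and C7-C9 rises to a double bond. The drawn product ring holds six atoms, C1, C3, C7, C9, C8 and O6, and its one double bond lies between C7 and C9. The benzene ring with its methoxy group stays attached to C1. At the transition state the reacting atoms of every member form a ring of six atoms.

What differs sits directly on a reacting atom. The group on C3 stands on the carbon that bonds to C1, while C8, at the other end of the diene, carries two hydrogens in all four members. As drawn, the members fall into two groups. In the hydrogen member C3 is a methylene end; in the chloro, fluoro and bromo members C3 carries a halogen and one hydrogen. In the products of these three, the halogen stays on C3, the ring carbon next to C1.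

The barriers come first. What follows is electronic energy at ωB97M-V/def2-TZVP on geometries from B3LYP-D3(BJ)/def2-SVP in the gas phase, with each barrier counted from the separated molecules, wherever nothing else is named. In the calculation, the barrier in electronic energy above the separated molecules at ωB97M-V/def2-TZVP//B3LYP-D3(BJ)/def2-SVP in the gas phase for the hydrogen member, 24.8 kcal/mol, is lower than that for the chloro member, 26.1 kcal/mol. Turning to the remaining two members, the barrier in electronic energy above the separated molecules at ωB97M-V/def2-TZVP//B3LYP-D3(BJ)/def2-SVP in the gas phase for the fluoro member, 26.5 kcal/mol, and that for the bromo member, 25.7 kcal/mol, are about the same. The series as a whole covers a range of 1.7 kcal/mol between the lowest and the highest value of the barrier in electronic energy above the separated molecules at ωB97M-V/def2-TZVP//B3LYP-D3(BJ)/def2-SVP in the gas phase in the series.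

Does the reaction energy change from member to member along with the barrier? From the calculation, in rising order of the reaction energy in electronic energy between the separate, relaxed molecules of the two sides at ωB97M-V/def2-TZVP//B3LYP-D3(BJ)/def2-SVP in the gas phase: the bromo member, -26.6 kcal/mol; the chloro member, -25.3 kcal/mol, and the fluoro member, -24.9 kcal/mol, and the hydrogen member, -24.9 kcal/mol, about the same.

Now the geometry at the transition state. C8-O6 is the new bond to the aldehyde oxygen, and C8 lies at the opposite end of the diene from the group on C3. How long is C8-O6 in each member? In the optimised structures, in rising order of the length of C8-O6 at the transition state: the bromo member, 1.85 Å, and the chloro member, 1.85 Å, about the same; the fluoro member, 1.90 Å; the hydrogen member, 1.95 Å.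

What of the new bond that closes at C3, the carbon bearing the group? The calculation has C3-C1 at 2.09 Å at the transition state of the hydrogen member and C3-C1 at 2.12 Å at the transition state of the fluoro member. The optimised structures of the other two have C3-C1 at 2.18 Å at the transition state of the chloro member and C3-C1 at 2.18 Å at the transition state of the bromo member.

Bond orders carry the remaining questions, and bond orders are Wiberg bond orders in the IAO basis, at B3LYP-D3(BJ)/def2-SVP. How far have the two new bonds come at the transition state? Here the two forming bonds have made 44% of their change in bond order on average at the transition state of the hydrogen member, and the two forming bonds have made 45% of their change in bond order on average at the transition state of the fluoro member. Likewise, the two forming bonds have made 44% of their change in bond order on average at the transition state of the chloro member, and the two forming bonds have made 45% of their change in bond order on average at the transition state of the bromo member.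

How evenly do the two bonds change in each member? Computed for all four, in rising order of the synchronicity at the transition state: the bromo member, 0.89, and the chloro member, 0.89, about the same; the fluoro member, 0.96, and the hydrogen member, 0.98, about the same.

How do C3-C1 and C8-O6 compare within a member? At the transition state of the hydrogen member, C3-C1 and C8-O6 are about equally far along. At the transition state of the fluoro member, C8-O6 and C3-C1 are about equally far along.

Where does the saddle point lie on the path? The transition state is central in all four members.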